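Look at what sits on the reacting atoms, and keep this drawing in front of you: `CC(C)[N+:6](=[CH2:7])[C-:5](C#N)[C:8](C(F)(F)F)=[O:4]>>CC(C)[N:6]1[CH2:7][O:4][C:8](C(F)(F)F)=[C:5]1C#N`. What does N6 carry? An isopropyl group and a formal plus charge, and it is joined by a double bond to C7, a methylene end. What about C5? It holds the formal minus charge and a cyano group, and it is bonded to N6 on one side and to C8 on the other. C8 bears a trifluoromethyl group and a double bond to O4. The chain from O4 runs through C8, C5 and N6 to C7, so the two ends of that chain are the atoms to join.

As drawn, from left to right, this step is a ring closure of an acyl azomethine ylide to a 4-oxazoline.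

Which bonds change? C7-O4 forms. C8-O4 drops to a single bond, N6-C7 drops to a single bond, and C5-C8 rises to a double bond. The product as drawn holds a ring of five atoms, with the trifluoromethyl group and the cyano group on the two carbons of its double bond.

Now for the calculation. The saddle point and the minima on both sides were optimised at B3LYP-D3(BJ)/def2-SVP, and every other level you meet today is a single point on those geometries. Two questions stay open. How high is the barrier of this step? And how far does that number differ from one level to another? Unless the sentence names something else, read every energy as electronic energy at B3LYP-D3(BJ)/def2-SVP in the gas phase and every barrier as measured from the reactant at its lowest located minimum.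

Take the shifts before the barriers, one level at a time, with the geometry's own level as your yardstick. Set against B3LYP-D3(BJ)/def2-SVP, B3LYP/6-31G(d)//B3LYP-D3(BJ)/def2-SVP moves the barrier, counted from the reactant at its lowest located minimum, by 0.3 kcal/mol: the two values count as about the same; both barriers are in electronic energy in the gas phase. What happens at the next level? Set against B3LYP-D3(BJ)/def2-SVP, M06-2X/def2-TZVP//B3LYP-D3(BJ)/def2-SVP raises the barrier, counted from the reactant at its lowest located minimum, by 1.2 kcal/mol; both barriers are in electronic energy in the gas phase. And the one after it? Set against B3LYP-D3(BJ)/def2-SVP, PBE0-D3(BJ)/def2-SVP//B3LYP-D3(BJ)/def2-SVP lowers the barrier, counted from the reactant at its lowest located minimum, by 1.2 kcal/mol; both barriers are in electronic energy in the gas phase. Two levels remain, and they share a functional and differ in basis set. Set against B3LYP-D3(BJ)/def2-SVP, ωB97X-D/6-311+G(d,p)//B3LYP-D3(BJ)/def2-SVP moves the barrier, counted from the reactant at its lowest located minimum, by 0.6 kcal/mol: the two values count as about the same; both barriers are in electronic energy in the gas phase. And the second of the pair? Set against B3LYP-D3(BJ)/def2-SVP, ωB97X-D/def2-TZVP//B3LYP-D3(BJ)/def2-SVP moves the barrier, counted from the reactant at its lowest located minimum, by 0.6 kcal/mol: the two values count as about the same; both barriers are in electronic energy in the gas phase.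

With the shifts in hand, you can turn to the barriers themselves. How high is the step at each level? The barrier in electronic energy above the reactant at its lowest located minimum in the gas phase, always with the saddle point and the minima on both sides as optimised at B3LYP-D3(BJ)/def2-SVP, comes to 9.1 kcal/mol at B3LYP-D3(BJ)/def2-SVP, 8.8 kcal/mol at B3LYP/6-31G(d), 10.3 kcal/mol at M06-2X/def2-TZVP, 7.9 kcal/mol at PBE0-D3(BJ)/def2-SVP, 8.5 kcal/mol at ωB97X-D/6-311+G(d,p) and 8.5 kcal/mol at ωB97X-D/def2-TZVP.

Where does the product lie relative to the reactant? The step carries a reaction energy of -1.6 kcal/mol in electronic energy between the reactant and the product, each at its lowest located minimum at B3LYP-D3(BJ)/def2-SVP in the gas phase. Next comes a reaction energy of -3.2 kcal/mol in electronic energy between the reactant and the product, each at its lowest located minimum at B3LYP/6-31G(d)//B3LYP-D3(BJ)/def2-SVP in the gas phase. Then comes a reaction energy of -5.2 kcal/mol in electronic energy between the reactant and the product, each at its lowest located minimum at M06-2X/def2-TZVP//B3LYP-D3(BJ)/def2-SVP in the gas phase. After that stands a reaction energy of -5.6 kcal/mol in electronic energy between the reactant and the product, each at its lowest located minimum at PBE0-D3(BJ)/def2-SVP//B3LYP-D3(BJ)/def2-SVP in the gas phase. Then there is a reaction energy of -4.8 kcal/mol in electronic energy between the reactant and the product, each at its lowest located minimum at ωB97X-D/6-311+G(d,p)//B3LYP-D3(BJ)/def2-SVP in the gas phase. The series closes with a reaction energy of -5.9 kcal/mol in electronic energy between the reactant and the product, each at its lowest located minimum at ωB97X-D/def2-TZVP//B3LYP-D3(BJ)/def2-SVP in the gas phase.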